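`C[N+:4](=[CH2:9])[C-:8](C#N)[CH:5]=[O:2]>>C[N:4]1[CH2:9][O:2][CH:5]=[C:8]1C#N`

`C[N+:4](=[CH2:9])[C-:8](C#N)[C:5](C1CCC1)=[O:2]>>C[N:4]1[CH2:9][O:2][C:5](C2CCC2)=[C:8]1C#N`

The pair shown is made of two reactions of a single class: each time, from left to right as drawn, a ring closure of an acyl azomethine ylide to a 4-oxazoline.

Same in both: one molecule on the left, one on the right, and the same five labelled atoms whose bonds change, N4, C9, C8, C5 and O2. Left-hand side: an open chain. N4 carries the formal positive charge and a double bond to the methylene carbon C9; its neighbour C8 carries the formal negative charge and the cyano group; C8 is joined by a single bond to the carbonyl carbon C5, and C5 is double-bonded to O2. Right-hand side: a neutral molecule with one five-membered ring. The ring atoms are N4, C9, O2, C5 and C8, with C8 bonded to N4. New on the right is one bond, C9-O2, which closes the ring. No bond between these atoms is gone. C8-C5 rises to a double bond, N4-C9 drops to a single bond, and C5-O2 drops to a single bond; the two formal charges are gone. The one change of group is on C5. In the hydrogen member C5 bears a hydrogen atom; in the cyclobutyl member it bears a cyclobutyl ring, attached through one ring carbon. On both sides of each reaction the group sits directly on C5, an atom whose bonds change, next to O2 and C8.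

Only the level changes; the reaction energies stay electronic and in the gas phase; two reaction energies within 1.0 kcal/mol of each other are too close to call; otherwise the more negative one is named as the lower; the same structures, those optimised at B3LYP-D3(BJ)/def2-SVP, are used at both levels; one definition serves both members: right-hand side less left-hand side, taken between the reactant and the product, each at its lowest located minimum. For the reaction energy at B3LYP-D3(BJ)/def2-SVP the calculation returns -0.3 kcal/mol for the hydrogen member and -2.7 kcal/mol for the cyclobutyl member, so that the cyclobutyl member lies 2.4 kcal/mol lower. At B3LYP-D3(BJ)/def2-TZVP, 0.0 kcal/mol is computed as the reaction energy of the hydrogen member, -2.1 kcal/mol as that of the cyclobutyl member: the cyclobutyl member is lower in reaction energy by 2.1 kcal/mol. The cyclobutyl member's reaction energy less the hydrogen member's equals the energy of an exchange on paper, in which the cyclobutyl member's reaction runs forwards and the hydrogen member's backwards. The step from B3LYP-D3(BJ)/def2-SVP to B3LYP-D3(BJ)/def2-TZVP changes the reaction energy of the hydrogen member by +0.3 kcal/mol and that of the cyclobutyl member by +0.6 kcal/mol; the difference was -2.4 kcal/mol and becomes -2.1 kcal/mol: a change of 0.3 kcal/mol. Within the class (30 counted pairs from 33 reactions), this change of level shifts a reaction energy by 0.3 kcal/mol and the difference within a pair by 0.2 kcal/mol, median sizes; in eight pairs out of ten the difference changes by at most 0.5 kcal/mol; ranking is possible at B3LYP-D3(BJ)/def2-SVP for 23 pairs: at B3LYP-D3(BJ)/def2-TZVP the ranking comes out the same in 22, opposite in none, too close to call in 1; this pair is one of the pairs counted for the class. For one more pair from the class, take the difference at B3LYP-D3(BJ)/def2-TZVP to be its value at B3LYP-D3(BJ)/def2-SVP: within 0.5 kcal/mol of that value eight times out of ten; the ranking is kept in 22 of 23 ranked pairs; single reaction energies are shifted more, but less than twice as much: 0.3 kcal/mol against 0.2 kcal/mol in the median; the 0.5 kcal/mol reflects how the differences scatter, not how accurate either level is. Carried over unchanged, this pair's difference would be off by 0.3 kcal/mol, within the 0.5 kcal/mol allowed; and the cyclobutyl member keeps the lower reaction energy from B3LYP-D3(BJ)/def2-SVP to B3LYP-D3(BJ)/def2-TZVP.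

How often such an estimate holds was counted on some computed cases of the class; for further cases it may hold less often.

B3LYP-D3(BJ)/def2-TZVP puts the reaction energies too high: on the same geometries ωB97M-V/def2-TZVP gives -7.3 kcal/mol for the hydrogen member and -8.2 kcal/mol for the cyclobutyl member. By those values the two reaction energies are too close to rank.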